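Which bonds have to be made in `C[C:1]#[N+:3][S-:8].CS[CH:6]=[CH2:9]>>CS[C@H:6]1[C:1](C)=[N:3][S:8][CH2:9]1`? C1-C6 forms and S8-C9 forms, and these are the two new bonds of this step. As drawn, from left to right, this step is a 1,3-dipolar cycloaddition of a nitrile sulfide to an alkene.

Now let us go through the partners, atom by atom. Take the left-hand molecule, `C[C:1]#[N+:3][S-:8]`. You see a chain of three reacting atoms, C1, N3 and S8, with a triple bond between C1 and N3, a formal positive charge on N3 and a formal negative charge on S8. What sits on these atoms? C1 bears a methyl group, its one substituent. N3 stands between C1 and S8, and S8 is the end of the chain.

Then take the right-hand molecule, `CS[CH:6]=[CH2:9]`. This is an alkene with its double bond between C6 and C9. C6 bears a methylsulfanyl group, attached through its sulfur, and one hydrogen. C9 is a methylene end with two hydrogens.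

Which end meets which? As drawn, C1 joins C6, the carbon with the sulfur group, and S8 joins C9, the methylene end. You can read the remaining changes off the drawing as well. C1-N3 goes from the triple bond of the left-hand molecule to a double bond, and C6-C9 drops to a single bond. N3 and S8 stay joined, and neither of the two methyl groups takes part.

What do you end up with? The product is `CS[C@@H:6]1[CH2:9][S:8][N:3]=[C:1]1C`, a five-membered ring of one sulfur, one nitrogen and three carbons, with no formal charges. Read round it and you meet S8, C9, C6, C1 and N3. C1 keeps its methyl group and now has a double bond to N3. C6 keeps its methylsulfanyl group and its hydrogen, and it is the one stereocentre as drawn. C9 is a ring methylene between S8 and C6.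

How far have C1-C6 and S8-C9 come at the saddle point?

How far a bond has come means the share that it has made of its change in Wiberg bond order between the path's two ends; energies are electronic, at B3LYP-D3(BJ)/def2-SVP, in the gas phase, counted from the complex of the two partners. 15.1 kcal/mol up to the saddle point, -34.3 kcal/mol from end to end of the path. The saddle point in numbers: C1-C6 2.22 Å (bond order 0.30) and S8-C9 2.67 Å (bond order 0.30). The 410 steps of its class, computed alike, have a median of 27% for how far the two forming bonds have come at the saddle point, and eight of ten lie between 22% and 32%; here it is 30% on the mean: this step lies inside that span. Halved at the median of their reaction energies, -33.6 kcal/mol, these steps show a median of 26% at the saddle points of the more downhill half and of 29% in the other half: in this class the bonds have come less far at the saddle points of the more downhill steps; this step is of the more downhill half. Beside two other classes computed alike, from the most downhill on, each with its median reaction energy and the median of how far the bonds have come at its saddle points: this step's class, 410 steps: -33.6 kcal/mol, 27%; a propargyl Claisen-type [3,3]-sigmatropic rearrangement to an allene, 120 steps: -24.9 kcal/mol, 38%; a [2+2] cycloreversion of a cyclobutanone to a ketene and an alkene, 32 steps: +22.7 kcal/mol, 52%. In this step's class the bonds have come within 5 points of the class's median in eight of ten or more of the steps: so much to allow for on a next step of the class; less far the more downhill that next step is. On the same geometries the more reliable ωB97M-V/def2-TZVP gives this step a reaction energy of -42.3 kcal/mol. At ωB97M-V/def2-TZVP the median reaction energy for this step's class would be about -44 kcal/mol in place of -33.6 kcal/mol.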